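`C[N:6]([CH3:1])[CH:5](N)[NH:4]N`

A: Look first at the groups as drawn. C5 is a saturated carbon with one hydrogen and three nitrogens on it: a plain amino group, the dimethylamino nitrogen N6 and the hydrazine nitrogen N4. N6 carries two methyl groups, and one of them is C1. N4 carries one hydrogen and a terminal amino group.

B: N6 and N4 both sit on C5, and C1 sits on N6. What does the reaction do with them?

A: As drawn, the reaction is `C[N:6]([CH3:1])[CH:5](N)[NH:4]N>>C/[N:6]=[CH:5]/N.N[NH:4][CH3:1]`. C1 ends up bonded to N4 in `CNN`, which keeps the terminal amino group. C5 and N6 stay bonded in `C/[N:6]=[CH:5]/N`, which keeps the plain amino group on C5 and the remaining methyl group on N6.

B: Bond by bond, please.

A: C1-N4 forms. C1-N6 breaks. C5-N4 breaks. C5-N6 rises to a double bond. That is one new bond and two broken ones, with C5-N6 counted in neither. At the transition state, N6, C1, N4 and C5 form a ring of four atoms.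

B: What would one expect from those structures alone?

A: The forecaster pictured a four-center alkyl shift of a saturated methyl carbon. It judged such a shift within so tight a ring to be thermally disfavoured. It expected nothing conjugated to lower that cost. Help from the amino group on C5 and from the terminal amino group on N4 would be small against that cost.

B: And the sequence of the bond changes?

A: The forecaster reasoned that N4 would attack C1 as the nucleophile, with C1-N6 loosening alongside. It expected C5-N4 to give way last. That bond would weaken only once N6 had begun to release the methyl and could feed electron density into C5.

B: Where should the transition state sit, and what shape should the path have?

A: The forecaster pictured the methyl roughly midway between the two nitrogens, so it expected a central transition state. It expected two stages along the path, first methyl transfer and then fragmentation.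

B: Then let us walk the path. On what footing do we count?

A: The level is B3LYP-D3(BJ)/def2-SVP in the gas phase and the energies are given in electronic energy, unless something else is named; a barrier is counted from the minimum at the reactant end of the path. By bond order is meant the Wiberg bond order in the IAO basis, by charge the IAO charge.

B: Where do we look first?

A: At the methyl carbon between N6 and N4, and at C5-N4 next to them. In the calculation, 24% into the stretch of the path in which the bonds change, the electronic energy at B3LYP-D3(BJ)/def2-SVP in the gas phase stands at 81.5 kcal/mol above the minimum at the reactant end of the path; C1-N4 is 2.12 Å long (bond order 0.29), C1-N6 is 2.14 Å long (0.59), C5-N4 is 1.49 Å long (0.90).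

B: How high is the top of the path?

A: The climb comes out as a barrier of 84.7 kcal/mol in electronic energy above the minimum at the reactant end of the path at B3LYP-D3(BJ)/def2-SVP in the gas phase. Beside it stands a barrier of 89.6 kcal/mol in electronic energy above the minimum at the reactant end of the path at ωB97M-V/def2-TZVP//B3LYP-D3(BJ)/def2-SVP in the gas phase. On the height, the blind forecast of 58.0 kcal/mol for the barrier in electronic energy above the minimum at the reactant end of the path at B3LYP-D3(BJ)/def2-SVP in the gas phase lies 26.7 kcal/mol under the calculated value.

B: And where along the path does that top come?

A: The transition state comes at 34% of the stretch of the path in which the bonds change. For its position, the blind forecast that the transition state would be central does not hold: judged by how far the bond changes have come, the transition state is early.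

B: What is there to look at past the top?

A: The same three bonds again, read at the methyl carbon and at C5. On the computed path, 49% into the stretch of the path in which the bonds change, the electronic energy at B3LYP-D3(BJ)/def2-SVP in the gas phase stands at 75.6 kcal/mol above the minimum at the reactant end of the path; C1-N4 is 1.79 Å long (bond order 0.76), C1-N6 is 2.38 Å long (0.13), C5-N4 is 1.59 Å long (0.73). At 49% of that stretch the path is not yet at its end: the energy there lies 77.0 kcal/mol above the minimum at the product end of the path. The calculation has a -1.4 kcal/mol reaction energy in electronic energy between the minima at the two ends of the path at B3LYP-D3(BJ)/def2-SVP in the gas phase.

B: Do the bonds change together or one after the other?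

A: C1-N4 reaches half of its change at 37% of the stretch of the path in which the bonds change, and C5-N4 reaches half of its change at 71% of that stretch. The sequence: the blind forecast that C1-N4 would change before C5-N4 along the path holds: along the path C5-N4 lags behind C1-N4.

B: And the bond that the methyl carbon gives up?

A: C1-N6 reaches half of its change at 28% of the stretch of the path in which the bonds change. Along the path C1-N6 changes before C5-N4.

B: What about the shape of the whole path?

A: The blind forecast that the path would run in two stages does not hold: the path runs in one stage.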